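Two bonds form and one breaks in `c1cccc(Cl)c1-c1c(cccn1)/[CH:8]=[N:1]\c1ccc(cc1)F.C/[CH:7]=[CH:4]/[N:9]1CCC[C@H]1[C:6]([OH:2])=O>>n1cccc(c1-c1ccccc1Cl)[C@H:8]([C@H:7](C)/[CH:4]=[N+:9]1\CCC[C@H]1[C:6]([O-:2])=O)[NH:1]c1ccc(cc1)F`: C8-C7 and N1-H2 form, and H2-O2 breaks. As drawn, the step is an addition of a proline enamine to an imine. C7 carries the methyl group of the propanal proline enamine, and C8 carries the pyridine ring of the substrate. H2 sits on O2, in the carboxylic acid group of the enamine, and N1 is the imine nitrogen. Between the two drawings C4-C7 becomes single, N9-C4 becomes double and N1-C8 falls to a single bond. How high is the barrier of this step? How does its value differ with the kind of energy and with the zero of the count?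

In what follows, counting starts at the separated molecules, in gas-phase electronic energy, unless said otherwise. The neural network potential OrbMol v2 provided both geometries and energies. For this saddle point the computation finds a 10.1 kcal/mol barrier, in electronic energy, above the isolated molecules. The path was traced from one starting conformer.

Next comes the kind of energy. The treatment of low modes after Grimme gives each vibration an entropy between that of a harmonic oscillator and that of a free rotor, closer to the rotor the softer the vibration, and leaves zero-point energy and enthalpy harmonic. In free energy the same saddle point carries a 26.1 kcal/mol barrier, in free energy (298 K, 1 atm, low modes treated after Grimme), above the separate molecules. On the scale of free energy, the barrier from the separated molecules stands 16.0 kcal/mol above its value in electronic energy.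

From where is the barrier counted? Two partners offer two zeros: the isolated molecules, and the pair that they form on meeting. The second zero gives a 22.1 kcal/mol barrier, in electronic energy, above the complex of both partners. From the complex of the two partners the electronic barrier is 12.0 kcal/mol higher than from the separated molecules. In free energy the second zero gives a 22.8 kcal/mol barrier, in free energy, above the two partners' complex.

In the product N9 bears a positive formal charge and O2 a negative one. The step has a reaction energy of 1.8 kcal/mol, in electronic energy, from the first minimum to the last (counted from the reactants' complex, not from the separate molecules). The potential approximates ωB97M-V/def2-TZVPD. To agree with DFT on like steps, the energy of the saddle point was lowered by three tenths of a kcal/mol. The electronic energies include no zero-point energy, and a hydrogen moves in this step.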